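`Fc1ccc([N:3]=[N+:7]=[N-:5])cc1.CC(=O)OC[C:4]#[C:9]C`

The ring of reacting atoms at the saddle point has five members, N3, N7, N5, C4 and C9, and the step that passes through it is drawn as `Fc1ccc([N:3]=[N+:7]=[N-:5])cc1.CC(=O)OC[C:4]#[C:9]C>>CC(=O)OC[c:4]1[n:5][n:7][n:3](-c2ccc(F)cc2)[c:9]1C`. The step drawn here, read from left to right, is a 1,3-dipolar cycloaddition of an azide to an alkyne.

What do the two sides show? The azide chain runs N3, N7, N5, with the fluorophenyl ring on N3. Of the two alkyne carbons, C4 carries the acetoxymethyl group and C9 carries a methyl group. Two bonds form, N3-C9 and N5-C4. The product holds a five-membered ring of three nitrogen atoms and two carbon atoms.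

Where do the structures of this step come from? The saddle point and the minima on both sides were optimised at B3LYP-D3(BJ)/def2-SVP, and each remaining level is a single point on those geometries. Two questions stay open. How high is the barrier at each level? And how far does each number lie from the one at the level of the geometry?

The geometry's own level comes to hand at once. Energies are given in electronic energy at B3LYP-D3(BJ)/def2-SVP in the gas phase and a barrier is counted from the separated molecules, unless something else is named. For this step the calculation finds a barrier of 13.3 kcal/mol at B3LYP-D3(BJ)/def2-SVP in the gas phase, in electronic energy, above the separated molecules.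

What do the single points give for the saddle point? The first one yields a barrier of 17.5 kcal/mol at M06-2X/6-31G(d)//B3LYP-D3(BJ)/def2-SVP in the gas phase, in electronic energy, above the separated molecules. Next comes a barrier of 19.0 kcal/mol at M06-2X/6-311+G(d,p)//B3LYP-D3(BJ)/def2-SVP in the gas phase, in electronic energy, above the separated molecules. The remaining single point yields a barrier of 18.5 kcal/mol at ωB97X-D/6-311+G(d,p)//B3LYP-D3(BJ)/def2-SVP in the gas phase, in electronic energy, above the separated molecules.

And what of the whole step, from the two reactants to the product? The optimised structures themselves carry a reaction energy of -73.3 kcal/mol at B3LYP-D3(BJ)/def2-SVP in the gas phase, in electronic energy, between the separate, relaxed molecules of the two sides. The first single point brings a reaction energy of -79.0 kcal/mol at M06-2X/6-31G(d)//B3LYP-D3(BJ)/def2-SVP in the gas phase, in electronic energy, between the separate, relaxed molecules of the two sides. The second brings a reaction energy of -74.0 kcal/mol at M06-2X/6-311+G(d,p)//B3LYP-D3(BJ)/def2-SVP in the gas phase, in electronic energy, between the separate, relaxed molecules of the two sides. The remaining one brings a reaction energy of -75.7 kcal/mol at ωB97X-D/6-311+G(d,p)//B3LYP-D3(BJ)/def2-SVP in the gas phase, in electronic energy, between the separate, relaxed molecules of the two sides.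

How far does each barrier lie from the one at the geometry's own level? Taking the single points in the same order, set against B3LYP-D3(BJ)/def2-SVP, M06-2X/6-31G(d)//B3LYP-D3(BJ)/def2-SVP raises the barrier, counted from the separated molecules, by 4.2 kcal/mol; both barriers are in electronic energy in the gas phase. For the second single point, set against B3LYP-D3(BJ)/def2-SVP, M06-2X/6-311+G(d,p)//B3LYP-D3(BJ)/def2-SVP raises the barrier, counted from the separated molecules, by 5.7 kcal/mol; both barriers are in electronic energy in the gas phase. For the remaining one, set against B3LYP-D3(BJ)/def2-SVP, ωB97X-D/6-311+G(d,p)//B3LYP-D3(BJ)/def2-SVP raises the barrier, counted from the separated molecules, by 5.2 kcal/mol; both barriers are in electronic energy in the gas phase.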